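`C=C/[CH:6]=[N+:3](/C)[CH2-:5].C/[CH:4]=[CH:7]\C(F)(F)F`

What does exchanging the trifluoromethoxy group on C7 for a trifluoromethyl group do to this cycloaddition, both to its barrier and to its transition state?

The structures come first. The dipole `C=C/[CH:6]=[N+:3](/C)[CH2-:5]` carries a vinyl group on C6 and a methyl group on N3, while its other end, C5, is a plain methylene carbon. The alkene of the trifluoromethyl member, `C/[CH:4]=[CH:7]\C(F)(F)F`, has a methyl group on C4 and the trifluoromethyl group on C7. The alkene of the trifluoromethoxy member, `C/[CH:4]=[CH:7]\OC(F)(F)F`, has the same methyl group on C4, and an oxygen joins C7 to the trifluoromethyl unit. The dipole is identical in the two members.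

The reaction as drawn is `C=C/[CH:6]=[N+:3](/C)[CH2-:5].C/[CH:4]=[CH:7]\C(F)(F)F>>C=C[C@H:6]1[N:3](C)[CH2:5][C@@H:7](C(F)(F)F)[C@H:4]1C`. C6-C4 forms and C5-C7 forms, while C4-C7 drops to a single bond and C6-N3 drops to a single bond. The product ring holds five atoms: C6, N3, C5, C7 and C4. The varied group therefore sits directly on an atom that gains a bond, and C4, its neighbour, gains the other new bond.

Two questions are open. How high is the barrier in each member? And what differs between the two transition states?

The setting, unless another is named: electronic energy, ωB97M-V/def2-TZVP//B3LYP-D3(BJ)/def2-SVP, the gas phase, with a barrier measured from the separated molecules. In the calculation, going from the trifluoromethoxy member to the trifluoromethyl member lowers the barrier in electronic energy above the separated molecules at ωB97M-V/def2-TZVP//B3LYP-D3(BJ)/def2-SVP in the gas phase by 5.4 kcal/mol, from 2.8 kcal/mol to -2.6 kcal/mol.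

Now the transition states, where charges are IAO charges and bond orders are Wiberg bond orders in the IAO basis, at B3LYP-D3(BJ)/def2-SVP. As for the position on the path, the transition state is early in both members. The exchanged group stands on C7. The bond to ask about now is C5-C7, with C6-C4 beside it. Which of the two has come further? For one member the answer is plain: C5-C7 and C6-C4 are about equally far along at the transition state of the trifluoromethyl member. Set side by side, the two members are about the same in the share of its change in bond order that C6-C4 has made, the share of its change in bond order that C5-C7 has made, the charge on C6 and the charge on C5, all at the transition state.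

Where the step ends, with the ring closed, the reaction energy in electronic energy between the separate, relaxed molecules of the two sides at ωB97M-V/def2-TZVP//B3LYP-D3(BJ)/def2-SVP in the gas phase for the trifluoromethyl member, -69.6 kcal/mol, is lower than that for the trifluoromethoxy member, -67.8 kcal/mol.

Back at the transition state, the two alkene carbons remain to be examined. On C7, the carbon that bears the varied group, the charge on C7 at the transition state of the trifluoromethoxy member, 0.00 e, is more positive than that at the transition state of the trifluoromethyl member, -0.24 e. On C4, the carbon that bears the methyl group, the charge on C4 at the transition state of the trifluoromethyl member, -0.14 e, is more positive than that at the transition state of the trifluoromethoxy member, -0.18 e.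

Which charge goes along with the barrier in this pair?

In this pair the lower barrier in electronic energy above the separated molecules at ωB97M-V/def2-TZVP//B3LYP-D3(BJ)/def2-SVP in the gas phase goes with the less negative charge on C4 at the transition state.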